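Notes for later, this step: `O=C1CC[N+:6](=[CH2:2])[N-:5]1.C[C:3]#[C:7]CO>>C[C:3]1=[C:7](CO)[N:5]2C(=O)CC[N:6]2[CH2:2]1`.

The forecaster thought of the ring molecule on the left as a dipole held on the positive nitrogen N6, with C2 and N5 as its two ends. As drawn, from left to right, this step is a 1,3-dipolar cycloaddition of an azomethine imine to an alkyne. Partner A is `[CH2:2]=[N+:6]1CCC(=O)[N-:5]1`, which bears C2, N5 and N6, and partner B is `C[C:3]#[C:7]CO`, which bears C3 and C7.

Reading the drawing: C2 is the exocyclic methylene end on N6, N5 carries the negative charge and sits beside the ring carbonyl, and the five-membered ring stays intact. C3 bears a methyl group and C7 a hydroxymethyl group. The new bonds are C2-C3 and N5-C7, C2-N6 drops to a single bond, and C3-C7 drops from a triple to a double bond.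

The forecaster reasoned that the alkyne was essentially unactivated, with its methyl group weakly donating and its hydroxymethyl group close to neutral. It reasoned that the ring carbonyl stabilised the dipole. The forecaster concluded that both features would push the barrier up. The forecaster expected C2-C3 and N5-C7 to stay stretched at the transition state. The forecaster pictured a ring geometry between the complex and the product, and it concluded that the transition state would be central.

On to the calculation, geometry to begin with. The optimised saddle point has C2-C3 at 2.15 Å at the transition state. The forecast of 2.22 Å for C2-C3 came out 0.07 Å too long, which counts as a hit. Turning to the nitrogen end, the same structure has N5-C7 at 2.37 Å. The forecast of 2.38 Å for N5-C7 came out 0.01 Å too long, which counts as a hit. For scale, the finished ring has C2-C3 at 1.52 Å at the product end of the path and N5-C7 at 1.40 Å.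

Next come the frontier orbitals, one partner at a time. The calculation places the HOMO of partner A at -6.2 eV at B3LYP-D3(BJ)/def2-SVP and the LUMO of partner A at -1.7 eV at B3LYP-D3(BJ)/def2-SVP. On the other side stand the HOMO of partner B at -7.0 eV at B3LYP-D3(BJ)/def2-SVP and the LUMO of partner B at 0.7 eV at B3LYP-D3(BJ)/def2-SVP. The gap from the HOMO of partner B to the LUMO of partner A at B3LYP-D3(BJ)/def2-SVP, 5.3 eV, is smaller than the gap from the HOMO of partner A to the LUMO of partner B at B3LYP-D3(BJ)/def2-SVP, 6.9 eV.

Now the height of the climb. Unless something else is named, barriers are counted from the complex of the two partners and given in electronic energy, in the gas phase, at ωB97M-V/def2-TZVP//B3LYP-D3(BJ)/def2-SVP. The climb comes out as a barrier of 16.7 kcal/mol in electronic energy above the complex of the two partners at ωB97M-V/def2-TZVP//B3LYP-D3(BJ)/def2-SVP in the gas phase. The blind forecast of 20.5 kcal/mol for the barrier in electronic energy above the complex of the two partners at ωB97M-V/def2-TZVP//B3LYP-D3(BJ)/def2-SVP in the gas phase came out 3.8 kcal/mol too high. The path then ends with a reaction energy that comes to -52.7 kcal/mol in electronic energy between the minima at the two ends of the path at ωB97M-V/def2-TZVP//B3LYP-D3(BJ)/def2-SVP in the gas phase.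

That leaves the look of the saddle point. Charges are IAO charges and bond orders are Wiberg bond orders in the IAO basis, at B3LYP-D3(BJ)/def2-SVP. The two new bonds show a C2-C3 bond order of 0.35 at the transition state and an N5-C7 bond order of 0.21. The bonds already in place show a C2-N6 bond order of 1.40 and a C3-C7 bond order of 2.44. As for progress, C2-C3 has made 35% of its change in bond order, and N5-C7 has made 20% of its change in bond order. On average the two forming bonds stand at 27% of their change in bond order. The saddle point also carries a synchronicity of 0.74 at the transition state. The path runs in one stage. The blind forecast that the transition state would be central does not hold: the saddle point is early.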